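I start with what is drawn. The reactant is `CC1[CH:8]2[N:2]=[C:3](N)[CH:9]12`. Two small rings are fused. A three-membered ring holds the methyl-bearing carbon, C8 and C9. A four-membered ring holds C8, N2, C3 and C9. The two rings share C8-C9. C3 carries an amino group and is drawn with a double bond to N2. C8 is bonded to N2, C9 is bonded to C3. The methyl group sits on the one ring carbon that has no label.

Now the product, `CC1[CH:8]=[N:2][C:3](N)=[CH:9]1`. It has a single five-membered ring. The bond C8-C9 breaks. The bond C8-N2 rises to a double bond. The bond C3-N2 drops to a single bond. The bond C3-C9 rises to a double bond. The methyl-bearing carbon stays saturated and keeps its bonds to C8 and C9.

What would one expect from the structures alone? The forecaster pictured a four-electron ring opening of the four-membered ring. It reasoned that two small rings are traded for one relaxed ring with conjugated double bonds, so the step should be strongly downhill. The forecaster thought that the amino group would support the C9 end as the bond stretches, and that N2 would support the C8 end. With so much driving force, the forecaster expected the release to start with the stretch itself, so the transition state should come early. It expected no intermediate, so the path should run in one stage. The forecaster reasoned that the barrier should be moderate and should lie under that of an ordinary opening of this kind.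

Now I walk the path. I need conventions before any number. On energies: unless something else is named, an energy here is an electronic energy at B3LYP-D3(BJ)/def2-SVP in the gas phase, and a barrier is counted from the minimum at the reactant end of the path. On bonding: by bond order is meant the Wiberg bond order in the IAO basis, by charge the IAO charge.

The bond to watch is the shared one. I look at its length and its order at a point in the opening part of the stretch: 24% into the stretch of the path in which the bonds change, the electronic energy at B3LYP-D3(BJ)/def2-SVP in the gas phase stands at 6.4 kcal/mol above the minimum at the reactant end of the path; C8-C9 is 1.62 Å long (bond order 0.83).

Next I want the same bond and the energy at a point further toward the product end. The calculation gives this: 73% into the stretch of the path in which the bonds change, the electronic energy at B3LYP-D3(BJ)/def2-SVP in the gas phase stands at 21.0 kcal/mol above the minimum at the reactant end of the path; C8-C9 is 1.91 Å long (bond order 0.57).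

Where does the bond pass its midpoint of change? By the calculation, C8-C9 reaches half of its change at 78% of the stretch of the path in which the bonds change.

Where is the top of the path? By the calculation, the transition state lies at 90% of that stretch. On the position: the blind forecast that the transition state would be early does not hold: judged by how far the bond changes have come, the transition state is late.

How is the bond change spread along the path? On the shape: the forecast that the path would run in one stage holds: along the path the bonds change in one stage.

How high is the top? The calculation gives a barrier in electronic energy above the minimum at the reactant end of the path at B3LYP-D3(BJ)/def2-SVP in the gas phase that comes to 24.4 kcal/mol. On the same geometries the calculation also gives a barrier in electronic energy above the minimum at the reactant end of the path at ωB97M-V/def2-TZVP//B3LYP-D3(BJ)/def2-SVP in the gas phase that comes to 26.2 kcal/mol. On the height: the blind forecast of 23.0 kcal/mol for the barrier in electronic energy above the minimum at the reactant end of the path at B3LYP-D3(BJ)/def2-SVP in the gas phase came out 1.4 kcal/mol too low, which counts as a hit.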